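A: What happens to the bonds in this molecule, and how far does its barrier depend on the kind of calculation?

B: Let us read the groups on the reacting atoms straight off the drawing of `CO[C:6](/[CH:7]=[CH:3]\[CH:9]=[CH2:5])=[CH2:2]>>CO[C:6]1=[CH:7][CH:3]=[CH:9][CH2:5][CH2:2]1`. As drawn, from left to right, this step is a 6 pi electrocyclic ring closure.

Take the reactant atom by atom. It is an open chain of six carbons, running C2, C6, C7, C3, C9, C5, and three carbon-carbon double bonds alternate along it with two single bonds. The one substituent on the chain is a methoxy group, and it sits on C6, whose oxygen is bonded directly to that carbon. C6 carries no hydrogen. Its neighbour on one side is C2, a methylene end with two hydrogens. Its neighbour on the other side is C7, which bears one hydrogen, as do C3 and C9. At the far end of the chain stands C5, a second methylene end, with no group on it beyond its two hydrogens. As drawn, C6 and C9 lie cis across the central double bond.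

Now the bonds. The two methylene ends join: C5-C2 forms, and it is the one new bond between atoms that were apart. Nothing breaks. The three drawn double bonds change in the same step: C6-C2, C3-C7 and C5-C9 each drops to a single bond. The two former single bonds answer this: C7-C6 rises to a double bond, and C9-C3 rises to a double bond.

The product `COC1=CC=CCC1` has a six-membered carbon ring with two double bonds, and the methoxy group stays on a ring carbon of one of them.

Both barriers are electronic energies in the gas phase, counted from the reactant at its lowest located minimum, on geometries from B3LYP-D3(BJ)/def2-SVP. 31.7 kcal/mol at B3LYP/def2-SVP, 29.8 kcal/mol at B3LYP-D3(BJ)/def2-SVP: this step's barrier moves by -1.9 kcal/mol between the two. That move has a median of -1.5 kcal/mol in its class (171 steps computed alike) and runs from -3.3 kcal/mol to -1.0 kcal/mol in eight of ten: this step lies inside that span. Add the class's median to a barrier at B3LYP/def2-SVP: in eight of ten or more of these steps the sum lay within 1.8 kcal/mol of the barrier at B3LYP-D3(BJ)/def2-SVP; on a next step of the class allow for as much. This step's own sum, 30.2 kcal/mol, misses its barrier at B3LYP-D3(BJ)/def2-SVP by 0.4 kcal/mol: within the allowance; with nothing added the two barriers lie 1.9 kcal/mol apart; this step is itself among the 171 steps counted.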